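The bonds to be made and broken are read off the labelled reaction `CC(C)[C:7]1=[CH:10][CH2:6][S:8](=O)(=O)[CH2:4][CH:9]=[CH:2]1>>CC(C)/[C:7]([CH:10]=[CH2:6])=[CH:2]/[CH:9]=[CH2:4].O=[S:8]=O`. As drawn, from left to right, this step is a cheletropic loss of sulfur dioxide from a 2,7-dihydrothiepine 1,1-dioxide to a hexa-1,3,5-triene whose middle double bond is cis along the chain. The reactant is a seven-membered ring of six carbons and one sulfur. Starting at S8, which carries two oxygens, the ring runs through C6, C10, C7, C2, C9 and C4 and closes back onto S8. C6 and C4 are methylene carbons flanking the sulfur, C10, C2 and C9 each carry one hydrogen, and C7 bears the isopropyl group and no hydrogen. The ring has two double bonds, C7-C10 and C2-C9, which are joined through the single bond C7-C2. The product side holds two molecules. One is sulfur dioxide, made up of S8 and its two oxygens. The other is an open chain of six carbons, with C6 and C4 as its two methylene ends and the isopropyl group on C7. C6-S8 breaks and C4-S8 breaks, and these two bonds are gone on the product side. C6-C10 rises to a double bond. C7-C2 rises to a double bond. C9-C4 rises to a double bond. C10-C7 drops to a single bond. C2-C9 drops to a single bond. The energies are electronic, in the gas phase; by reaction energy is meant the difference between the separate, relaxed molecules of the two sides; both levels are run on one set of geometries, from B3LYP-D3(BJ)/def2-SVP. This step's reaction energy is 14.1 kcal/mol at B3LYP-D3(BJ)/def2-SVP and 22.7 kcal/mol at ωB97M-V/def2-TZVP; that is a shift of +8.6 kcal/mol. For this class (137 counted steps), the shift has a median of +7.2 kcal/mol, eight of ten from +5.3 kcal/mol to +8.6 kcal/mol; among those counted, this step lies at the upper end of that span. On a further step of the class, the estimate of the reaction energy at ωB97M-V/def2-TZVP is the value at B3LYP-D3(BJ)/def2-SVP plus 7.2 kcal/mol, allowing 1.9 kcal/mol, that span's farthest reach from its median; the margin tells how well the one level can stand in for the other in this class, not how accurate either is. On this step: 14.1 kcal/mol plus 7.2 kcal/mol gives 21.3 kcal/mol, against 22.7 kcal/mol at ωB97M-V/def2-TZVP; the difference, 1.4 kcal/mol, is inside the margin.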